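`C[S@@:4](=[O:3])[CH2:9][CH2:7]C=O`

The groups that sit at the reacting atoms in this drawing are a sulfoxide on C9 and an aldehyde on C7: `C[S@@:4](=[O:3])[CH2:9][CH2:7]C=O>>C[S:4][OH:3].O=C[CH:7]=[CH2:9]`. As drawn, from left to right, this step is a sulfoxide syn elimination. On the left stands one open chain, `C[S@@:4](=[O:3])[CH2:9][CH2:7]C=O`, with a two-carbon link, C9 and C7, between the sulfur end and the aldehyde end. C9 is a methylene carbon bonded to S4, which is a stereocentre as drawn and carries O3. C7 is the methylene carbon next to the aldehyde carbon, and H7 is one of its two hydrogens. On the right stand two molecules. One is the sulfenic acid `C[S:4][OH:3]`, which holds all the sulfur, with the former H7 now on O3. The other is the enal `O=C[CH:7]=[CH2:9]`, in which C7 and C9 are the two ends of a carbon-carbon double bond. H7-O3 forms. H7-C7 breaks, and C9-S4 breaks. C7-C9 rises to a double bond. The sulfur-oxygen link is drawn double on the left and single on the right.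

Energies, geometries and harmonic frequencies alike come from B3LYP-D3(BJ)/def2-SVP, gas phase; the class is one in which one molecule becomes two; both reaction energies are differences between the separate, relaxed molecules of the two sides, product side less reactant side; each species counts as an ideal gas at 1 atm, 298.15 K. For this step the calculation gives a reaction energy of 11.4 kcal/mol in electronic energy and of -3.1 kcal/mol in free energy: its correction is -14.5 kcal/mol. -12.7 kcal/mol is the entropy term by itself: splitting one molecule into two trades vibration for translation and rotation; zero-point energy and thermal enthalpy make up the other -1.8 kcal/mol of the correction. Over all 8,144 computed steps in which one molecule becomes two, whatever their class, none larger than 24 non-hydrogen atoms, -15.1 kcal/mol is the median correction, and from -17.1 kcal/mol to -13.3 kcal/mol lie four in five; a step of an unknown class can go by this: take 15.1 kcal/mol off its electronic reaction energy, give or take 2.0 kcal/mol. That margin comes from the steps counted, most of which lose a small molecule, and does not hold for every class: many steps that split a molecule take off about 18 kcal/mol. Narrowed to this class (93 counted steps) the median correction is -15.5 kcal/mol and four in five fall between -17.1 kcal/mol and -14.4 kcal/mol; this step's own correction lies inside that range. To estimate the reaction energy in free energy of a further step of this class, take 15.5 kcal/mol off its electronic reaction energy and allow 1.6 kcal/mol (how far that range reaches from its median); the margins told here describe the correction's spread, not the reaction energy's accuracy. Worked on this step, the rule by the count of molecules gives -3.7 kcal/mol; computed: -3.1 kcal/mol; 0.6 kcal/mol apart, inside the count's margin of 2.0 kcal/mol. The class's rule on this step: 11.4 kcal/mol less 15.5 kcal/mol gives -4.1 kcal/mol, 1.0 kcal/mol from the computed -3.1 kcal/mol, inside the class's margin of 1.6 kcal/mol; on this step the rule by the count of molecules is the closer of the two. On the same geometries the more reliable ωB97M-V/def2-TZVP gives this step an electronic reaction energy of +17.4 kcal/mol. In free energy that makes +2.9 kcal/mol, which is uphill, not downhill.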